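Look at what the forecaster had in front of it: the structures, the bonds that change, the level, the medium and the question asked. It saw no number of the calculation. You can start from the same drawing: `CO/[CH:1]=[CH:2]/CCC/[CH:5]=[C:4](\F)[CH:7]=[CH2:9]>>CO[C@H:1]1[CH2:9][CH:7]=[C:4](F)[C@@H:5]2CCC[C@@H:2]21`

The step drawn here, read from left to right, is an intramolecular Diels-Alder reaction.

What can you read off the structures? C9 is a methylene end joined to C7, and C7 is joined to C4, which bears the fluorine. C4 is joined to C5, so C9, C7, C4 and C5 make up the diene. C1 carries the methoxy group and is double-bonded to C2. A tether of three methylene carbons links C2 to C5. Two bonds form, C9-C1 and C5-C2. C7-C4 rises to a double bond, and C9-C7, C4-C5 and C1-C2 each drop to a single bond. The product holds a six-membered ring fused to a five-membered ring.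

So how would you reason from that alone? The forecaster reasoned that the methoxy group on C1 would make C2 the nucleophilic end of its double bond. It thought C5 should be the more reactive end of the diene. It argued that the tether should hold C5 and C2 close. It expected C5-C2 to be well advanced at the transition state, and it expected C9-C1 to lag noticeably behind. The forecaster judged the diene and the enol ether only mildly matched, and it thought the tether would remove most of the entropic cost. From this it guessed a value for the barrier. It pictured the geometry about midway between reactant and product, so the transition state should be central.

Now open the calculation, and take the saddle point first. How long is the bond closing at the methoxy-bearing carbon? The optimised structure has C9-C1 measuring 2.21 Å at the transition state. The forecast of 2.50 Å for C9-C1 proved 0.29 Å too long.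

And the bond next to the tether? The same structure has C5-C2 measuring 2.21 Å. The forecast of 2.15 Å for C5-C2 proved 0.06 Å too short, which counts as a hit.

How far have the bonds come at that point? To put a figure on it, note that bond orders are Wiberg bond orders in the IAO basis and charges are IAO charges, at B3LYP-D3(BJ)/def2-SVP. The saddle point shows a bond order of 0.37 for C9-C1 at the transition state and a bond order of 0.38 for C5-C2. Among the diene's bonds you find a bond order of 1.37 for C7-C4, a bond order of 1.49 for C9-C7 and a bond order of 1.40 for C4-C5. The methoxy-bearing double bond stands at a bond order of 1.42 for C1-C2. On average the two forming bonds stand at 38% of their change in bond order. C5-C2 and C9-C1 are about equally far along at the transition state. The forecast that C9-C1 would lag noticeably behind does not hold. The path has a single stage, and along the path C5-C2 and C9-C1 change together. The blind forecast that the transition state would be central does not hold: the saddle point is early.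

What about the energies? Unless something else is named, barriers are counted from the reactant at its lowest located minimum and given in enthalpy, in the gas phase, at ωB97M-V/def2-TZVP//B3LYP-D3(BJ)/def2-SVP. For the step as a whole, the calculation gives a -34.6 kcal/mol reaction energy in enthalpy between the reactant and the product, each at its lowest located minimum at ωB97M-V/def2-TZVP//B3LYP-D3(BJ)/def2-SVP in the gas phase.

And how high is the saddle point? The climb comes out as a 33.6 kcal/mol barrier in enthalpy above the reactant at its lowest located minimum at ωB97M-V/def2-TZVP//B3LYP-D3(BJ)/def2-SVP in the gas phase. The blind forecast of 22.0 kcal/mol for the barrier in enthalpy above the reactant at its lowest located minimum at ωB97M-V/def2-TZVP//B3LYP-D3(BJ)/def2-SVP in the gas phase proved 11.6 kcal/mol too low.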